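`Fc1ccccc1[C@@H:5]([CH3:6])[O:9][CH:4]=[O:2]>>Fc1ccccc1[CH:5]=[CH2:6].[O:9]=[CH:4][OH:2]`

`O=C(C(F)(F)F)[C@H:5]([CH3:6])[O:9][CH:4]=[O:2]>>O=C(C(F)(F)F)[CH:5]=[CH2:6].[O:9]=[CH:4][OH:2]`

Each of the two reactions drawn here, read from left to right, is an ester pyrolysis (syn elimination of an acid from a carboxylic or carbonic ester).

The two structures differ at a single position, the group on C5. The 2-fluorophenyl member has a benzene ring there, with fluorine on the ring carbon adjacent to the one bonded to C5; the trifluoroacetyl member has a carbonyl carbon there, which also bears a trifluoromethyl group. Each reactant is a formate ester. Its C5 carries one hydrogen, the methyl carbon C6, the changed group and the ester oxygen O9; O9 is bonded to the formyl carbon C4, which is double-bonded to O2. In both members, H6 is a hydrogen of the methyl group: the H6-C6 bond breaks, the H6-O2 bond forms and the C5-O9 bond breaks. In the same step, C6-C5 rises to a double bond, O9-C4 rises to a double bond and C4-O2 drops to a single bond. At the transition state the reacting atoms C5, C6, H6, O2, C4 and O9 form a ring of six atoms. The changed group is bonded directly to C5, an atom at which a bond breaks, and it stands outside that ring. The products are formic acid, made up of O9, C4, O2 and H6, and an alkene with its double bond between C5 and C6 and the changed group on C5.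

The zero of both barriers is the reactant at its lowest located minimum; gaps of 1.0 kcal/mol or less are left uncalled; the barriers are given in electronic energy, all of them at B3LYP-D3(BJ)/def2-SVP; the geometries come from the gas phase for both media.

In the gas phase one finds a barrier of 43.5 kcal/mol for the 2-fluorophenyl member and of 48.2 kcal/mol for the trifluoroacetyl member: the two lie 4.7 kcal/mol apart, and the 2-fluorophenyl member has the lower barrier.

In a conductor-like polarizable continuum model of acetonitrile, the 2-fluorophenyl member has a barrier of 40.8 kcal/mol and the trifluoroacetyl member one of 48.3 kcal/mol: the two lie 7.5 kcal/mol apart, and the 2-fluorophenyl member has the lower barrier.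

From the gas phase to the conductor-like model of acetonitrile the 2-fluorophenyl member's barrier moves by -2.7 kcal/mol and the trifluoroacetyl member's by +0.1 kcal/mol; the trifluoroacetyl member's barrier less the 2-fluorophenyl member's makes a gap of +4.7 kcal/mol before the change and of +7.5 kcal/mol after, a move of 2.8 kcal/mol.

For the 157 pairs counted in this class, which 169 reactions make up, a barrier's move has a median size of 0.6 kcal/mol, a gap's move one of 0.6 kcal/mol, and eight of ten gaps move by no more than 1.4 kcal/mol; the order that is called in the gas phase, in 105 pairs, stands in the conductor-like model of acetonitrile in 99, is turned round in none and is too close to call in 6; this pair is one of those counted.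

As for a further pair of this class, the gap in the conductor-like model of acetonitrile is estimated as the gap in the gas phase, plus or minus 1.4 kcal/mol in eight cases of ten; a barrier by itself moves by 0.6 kcal/mol in the median, no further than a gap (0.6 kcal/mol); none of these numbers says how accurate the continuum model is.

With 2.8 kcal/mol, the move of this pair's gap lies beyond the allowance of 1.4 kcal/mol; the 2-fluorophenyl member has the lower barrier in the gas phase and in the conductor-like model of acetonitrile alike: the order holds.

How often such an estimate holds was counted on some computed cases of the class; for further cases it may hold less often.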